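`[CH:2]#[N+:8][CH2-:1].c1ccc(CC[C:4]#[CH:7])cc1>>c1ccc(CC[C:4]2=[CH:7][CH2:1][N:8]=[CH:2]2)cc1`

`[CH:2]#[N+:8][CH2-:1].COC(=O)OC[C:4]#[CH:7]>>COC(=O)OC[C:4]1=[CH:7][CH2:1][N:8]=[CH:2]1`

Read from left to right, both reactions drawn here are of one class: each is a 1,3-dipolar cycloaddition of a nitrile ylide to an alkyne.

What stays the same in the benzyl member and the methoxycarbonyloxy member is the ylide and the working end of the alkyne. The ylide carries only hydrogens on its carbons: C2 has one hydrogen and a triple bond to N8, and N8 is joined to the methylene carbon C1. As drawn, N8 bears the formal positive charge and C1 the formal negative one. The alkyne is terminal: C7 has a hydrogen, and C4 has a methylene carbon that starts the side chain. Two bonds form, C2-C4 and C1-C7, and no bond is drawn as breaking. C4-C7, triple in the alkyne, is drawn double in the product, and the carbon-nitrogen triple bond of the ylide is drawn double as well. What differs is the group on that side-chain methylene. In the benzyl member it is a benzyl group: the chain runs through two methylene carbons to a phenyl ring. In the methoxycarbonyloxy member the methylene is bonded to an oxygen of a methyl carbonate. Either group stands one carbon away from C4, an atom that gains a bond. Each product is a five-membered ring of C4, C7, C1, N8 and C2, with the side chain still on C4.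

A barrier means, for both members, the height above the separated molecules; all barriers here are electronic energies from one level, B3LYP-D3(BJ)/def2-SVP; no lower barrier is named where the two lie within 1.0 kcal/mol; both media are asked on one set of geometries, optimised in the gas phase. The benzyl member comes to a barrier of 5.4 kcal/mol in the gas phase, the methoxycarbonyloxy member to one of 3.6 kcal/mol; the methoxycarbonyloxy member's is the lower by 1.8 kcal/mol. The barriers in a conductor-like polarizable continuum model of acetonitrile are 8.7 kcal/mol for the benzyl member and 5.2 kcal/mol for the methoxycarbonyloxy member, a gap of 3.5 kcal/mol with the methoxycarbonyloxy member as the lower. The barriers move by +3.3 kcal/mol for the benzyl member and by +1.6 kcal/mol for the methoxycarbonyloxy member between the gas phase and the conductor-like model of acetonitrile: the gap (the methoxycarbonyloxy member's barrier less the benzyl member's) goes from -1.8 kcal/mol to -3.5 kcal/mol and so moves by 1.7 kcal/mol. Over 136 counted pairs, made of 153 reactions of this class, 1.8 kcal/mol is the median size of a barrier's move and 0.5 kcal/mol that of a gap's; eight of ten gaps move by 0.9 kcal/mol or less; counted over the 99 pairs whose gap is called in the gas phase: the same order in the conductor-like model of acetonitrile in 89, the other order in none, too close to call in 10; this pair is one of those counted. When a further pair of the class is taken up, the gap in the conductor-like model of acetonitrile is usually found within 0.9 kcal/mol of the gap in the gas phase; the barriers themselves move at least twice as far: 1.8 kcal/mol in the median against 0.5 kcal/mol; none of these numbers says how accurate the continuum model is. This pair's own move of the gap, 1.7 kcal/mol, lies beyond the 0.9 kcal/mol of eight in ten; and the order stands: the lower barrier is the methoxycarbonyloxy member's in the gas phase and in the conductor-like model of acetonitrile.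

How often such an estimate holds was counted on some computed cases of the class; for further cases it may hold less often.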